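Let us take this case from the side of somebody who has only the drawing. What could the forecaster see? The structures of both sides, the list of bonds that change, the level and the medium. What could it not see? Any number of the calculation.

Here is the step as drawn: `[H]/N=[C:9](N(C)N)\[N:8]=[C:1](\C)[NH2:3]>>[H]/N=[C:9](/N(C)N)[NH2:3].C[C:1]#[N:8]`. Read it with me. In the reactant `[H]/N=[C:9](\[N:8]=[C:1](\C)[NH2:3])N(C)N` the nitrogen N8 is bonded to two carbons, C9 and C1. C1 also carries a methyl group and the amino nitrogen N3. C9 also carries an imino nitrogen and a methylhydrazino group. On the product side you find two molecules, `[H]/N=[C:9](\[NH2:3])N(C)N` and `C[C:1]#[N:8]`. Which bonds must change? C9-N3 forms. C9-N8 breaks. C1-N3 breaks. C1 and N8 are bonded on both sides, and the product `C[C:1]#[N:8]` is drawn with a triple bond between them. The four reacting atoms C1, N3, C9 and N8 make a ring of four atoms at the transition state.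

How did the forecaster get from there to its guesses? The forecaster pictured an amino nitrogen attacking a neighbouring carbon within one molecule. It reasoned that the nitrogen between the two carbons would leave as part of a nitrile. The forecaster judged a shift within four atoms to be costly, because it thought that orbital overlap at the migrating nitrogen would be poor and that the angles would be acute. It reasoned that conjugation and the release of a stable nitrile should soften that cost. The forecaster concluded that the transition state would be late. It expected the bond from the amino nitrogen to its old carbon to be long there, and it expected the new bond to be fairly short.

Now to the calculation. Whose numbers are these? The saddle point and the energies, at B3LYP-D3/TZVP, come from the RGD1 data set, which assigned the saddle point to this reaction with a trained classifier and reports no path followed from it at a DFT level; ours, on the data set's geometries, are the bond orders and charges, at B3LYP-D3(BJ)/def2-SVP. For everything that comes next, the level is B3LYP-D3/TZVP in the gas phase and the energies are given in electronic energy, unless something else is named; a barrier is counted from the reactant as the data set optimised it on its own.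

Look at the geometry of the four-atom ring. The calculation gives 1.73 Å for C9-N3 and 2.04 Å for C9-N8 and 1.54 Å for C1-N3 at the transition state. Set the two bonds that break side by side: C1-N3 at the transition state, 1.54 Å, is shorter than C9-N8, 2.04 Å.

What do bond orders say of the same picture? A word on their meaning: the bond orders are of Wiberg's kind, in the IAO basis and the charges are IAO charges, at B3LYP-D3(BJ)/def2-SVP on the data set's geometries. The calculation gives a C9-N3 bond order of 0.61 at the transition state and a C9-N8 bond order of 0.37. For the bond between the amino nitrogen and its old carbon it gives a C1-N3 bond order of 0.81, and for the bond that stays it gives a C1-N8 bond order of 2.08. How far has each come? On the new bond: C9-N3 has made 56% of its change in bond order. On the two bonds that break: C9-N8 has made 66% of its change in bond order, and C1-N3 has made 32% of its change in bond order. Over all three, on average the three forming and breaking bonds stand at 51% of their change in bond order. The calculation also gives a synchronicity of 0.82 at the transition state.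

How high is the saddle point? The calculation gives a barrier of 76.8 kcal/mol in electronic energy at B3LYP-D3/TZVP in the gas phase (above the reactant as the data set optimised it on its own). Between the two sides it gives a reaction energy of 11.9 kcal/mol in electronic energy at B3LYP-D3/TZVP in the gas phase (between the molecules of the two sides, each as the data set optimised it on its own). For the way back it gives a 64.9 kcal/mol reverse barrier in electronic energy at B3LYP-D3/TZVP in the gas phase (above the separate products, each as the data set optimised it on its own).

You can now go through the forecast item by item. On the new bond: the blind forecast of 1.70 Å for C9-N3 at the transition state was 0.03 Å too short, which counts as a hit. On the bond that the amino nitrogen gives up: the forecast of 1.90 Å for C1-N3 was 0.36 Å too long. On the position of the saddle point: the blind forecast that the transition state would be late does not hold: the saddle point is central. On the height: the blind forecast of 44.0 kcal/mol for the barrier in electronic energy at B3LYP-D3/TZVP in the gas phase (above the reactant as the data set optimised it on its own) was 32.8 kcal/mol too low.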